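The forecaster could see the two drawn structures, the list of bonds that change, and the level and medium of the calculation; it could see no energy, no length and no bond order. The reactant `N/[C:2](O)=[C:1](\N)N[CH:4]=O` is an alkene whose two carbons, C1 and C2, carry heteroatom groups throughout. C2 bears an amino group and a hydroxyl group. C1 bears an amino group and the nitrogen of a formamide unit, and that nitrogen is joined to the formyl carbon C4, which carries H4. In the product `N[C@@H:2](O)[C@:1]1(N)N[C:4]1=O` the formyl carbon is bonded to C1, so a three-membered ring of C1, the amide nitrogen and C4 has closed, and the former H4 sits on C2. Read from the drawings, C1-C4 forms, C2-H4 forms, C4-H4 breaks, and C2-C1 drops to a single bond. The labelled equation is `N/[C:2](O)=[C:1](\N)N[CH:4]=O>>N[C@@H:2](O)[C@:1]1(N)N[C:4]1=O`.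

From these structures the forecaster reasoned that the small lactam ring and the loss of conjugation between the amide and the alkene should make the step cost energy. It reasoned that a step of this kind should have a late, product-like saddle point. The forecaster judged that the amino and hydroxyl groups would give scant polar help, since it thought the formyl carbon a poor electrophile and its hydrogen not acidic. The hydrogen would have to cross a four-centre array with bent geometry and poor overlap, and the closing ring should force the angles at C1 and C4 away from their usual values. The forecaster concluded that the barrier would be among the costliest for an elementary step. For the geometry it pictured the ring bond between C1 and C4 as still stretched beyond a single bond, and it pictured the hydrogen as past the midpoint of its transfer to C2.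

The geometry of the optimised saddle point comes first. Its reacting atoms C1, C2, H4 and C4 form a ring of four atoms, and the vibrational analysis shows a single imaginary frequency of 1190i cm-1. The ring-closing contact is the natural starting point: the calculation places C1-C4 at 1.53 Å at the transition state, to be set beside C1-C4 at 1.48 Å at the product end of the path. On this distance, the blind forecast of 1.90 Å for C1-C4 at the transition state is 0.37 Å longer than the calculated value. The hydrogen is the second question. It starts with C4-H4 at 1.12 Å at the reactant end of the path, and the saddle point has C4-H4 at 1.37 Å at the transition state. On the receiving side the structure has C2-H4 at 1.61 Å, against C2-H4 at 1.11 Å at the product end of the path. The blind forecast of 1.40 Å for C2-H4 at the transition state is 0.21 Å shorter than the calculated value.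

Lengths alone do not tell how far each bond has changed, and bond orders serve for that; charges are IAO charges and bond orders are Wiberg bond orders in the IAO basis, at B3LYP-D3(BJ)/def2-SVP. In these terms C1-C4 stands at 85% of its change in bond order at the transition state, whereas C2-H4 stands at 35% of its change in bond order. For the bond that gives up the hydrogen, C4-H4 stands at 46% of its change in bond order. The former double bond appears as C2-C1 with a bond order of 0.96. The motion across the saddle belongs to the hydrogen: of the stretching of the three forming and breaking bonds in the imaginary mode, C2-H4 makes up 53%, and of the stretching of the three forming and breaking bonds in the imaginary mode, C4-H4 makes up 46%. For the carbon-carbon contact, of the stretching of the three forming and breaking bonds in the imaginary mode, C1-C4 makes up 1%. As to the sequence, along the path C2-H4 lags behind C1-C4, and along the path C4-H4 and C2-H4 change together. The whole change is a single event, for the path runs in one stage, with a synchronicity of 0.73 at the transition state. Averaged over the bonds, the three forming and breaking bonds have made 55% of their change in bond order on average at the transition state. Regarding the place of the saddle point on the path, the blind forecast that the transition state would be late does not hold: the saddle point is central.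

The charges on the moving hydrogen can be read at both points. The reactant has a charge of 0.08 e on H4 at the reactant end of the path, and the saddle point has a charge of -0.04 e on H4 at the transition state.

What remains is the energy, and a convention is needed: unless something else is named, an energy here is an electronic energy at ωB97M-V/def2-TZVP on geometries from B3LYP-D3(BJ)/def2-SVP in the gas phase, and a barrier is counted from the minimum at the reactant end of the path. Between the two minima the calculation finds a 25.3 kcal/mol reaction energy in electronic energy between the minima at the two ends of the path at ωB97M-V/def2-TZVP//B3LYP-D3(BJ)/def2-SVP in the gas phase. The climb to the four-membered array is a barrier in electronic energy above the minimum at the reactant end of the path at ωB97M-V/def2-TZVP//B3LYP-D3(BJ)/def2-SVP in the gas phase that comes to 90.6 kcal/mol. Against this value, the blind forecast of 60.0 kcal/mol for the barrier in electronic energy above the minimum at the reactant end of the path at ωB97M-V/def2-TZVP//B3LYP-D3(BJ)/def2-SVP in the gas phase lies 30.6 kcal/mol under the calculated value.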